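`F[C:1]([CH:2]=[CH2:7])=[CH2:6].COC(=O)[C:5](Cl)=[CH2:3]`

Six carbon atoms form the ring of reacting atoms at the saddle point: C1, C2 and C7 and C6 of the diene `C=CC(=C)F`, and C5 and C3 of its partner `C=C(Cl)C(=O)OC`. With labels the step is `F[C:1]([CH:2]=[CH2:7])=[CH2:6].COC(=O)[C:5](Cl)=[CH2:3]>>COC(=O)[C@:5]1(Cl)[CH2:7][CH:2]=[C:1](F)[CH2:6][CH2:3]1`. The diene carries fluorine on C1. The partner carries chlorine and the methyl ester group on C5, and C3 is a plain methylene end. Two bonds form: C7-C5 closes at the substituted carbon, and C6-C3 closes at the methylene end. Within the diene, C7-C2 drops to a single bond and C1-C6 drops to a single bond, and C2-C1 rises to a double bond. In the partner, C5-C3 drops to a single bond. The product `COC(=O)[C@:5]1(Cl)[CH2:7][CH:2]=[C:1](F)[CH2:6][CH2:3]1` is a cyclohexene in which C5 has become a stereocentre. The diene reacts s-cis, and the transition state is endo.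

The saddle point and the minima on both sides were optimised at B3LYP-D3(BJ)/def2-SVP in the gas phase; each of the other levels enters as a single point on those structures. How high is the barrier at each level? What does each level give for the reaction energy? By how much does each barrier differ from that of the geometry's own level?

The convention comes before any energy: what follows is electronic energy at B3LYP-D3(BJ)/def2-SVP in the gas phase wherever nothing else is named, with each barrier counted from the separated molecules. As for the climb to the saddle point, keeping the structures of the saddle point and of the minima on both sides as B3LYP-D3(BJ)/def2-SVP gave them, the barrier in electronic energy above the separated molecules in the gas phase is 10.1 kcal/mol at B3LYP-D3(BJ)/def2-SVP, 14.2 kcal/mol at B3LYP-D3(BJ)/def2-TZVP, 8.2 kcal/mol at PBE0-D3(BJ)/def2-SVP, 11.3 kcal/mol at PBE0-D3(BJ)/def2-TZVP, 17.7 kcal/mol at ωB97M-V/def2-TZVP and 14.4 kcal/mol at ωB97X-D/def2-SVP.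

The reaction energies are taken in the same order of levels. For the geometry's own level the calculation finds a -49.3 kcal/mol reaction energy in electronic energy between the separate, relaxed molecules of the two sides at B3LYP-D3(BJ)/def2-SVP in the gas phase. The second level yields a -41.1 kcal/mol reaction energy in electronic energy between the separate, relaxed molecules of the two sides at B3LYP-D3(BJ)/def2-TZVP//B3LYP-D3(BJ)/def2-SVP in the gas phase. Next come a -59.0 kcal/mol reaction energy in electronic energy between the separate, relaxed molecules of the two sides at PBE0-D3(BJ)/def2-SVP//B3LYP-D3(BJ)/def2-SVP in the gas phase and a -52.1 kcal/mol reaction energy in electronic energy between the separate, relaxed molecules of the two sides at PBE0-D3(BJ)/def2-TZVP//B3LYP-D3(BJ)/def2-SVP in the gas phase. The remaining two entries are a -49.8 kcal/mol reaction energy in electronic energy between the separate, relaxed molecules of the two sides at ωB97M-V/def2-TZVP//B3LYP-D3(BJ)/def2-SVP in the gas phase and a -56.1 kcal/mol reaction energy in electronic energy between the separate, relaxed molecules of the two sides at ωB97X-D/def2-SVP//B3LYP-D3(BJ)/def2-SVP in the gas phase.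

The shifts against the geometry's own level close the account. Going from B3LYP-D3(BJ)/def2-SVP to B3LYP-D3(BJ)/def2-TZVP//B3LYP-D3(BJ)/def2-SVP, in electronic energy in the gas phase, raises the barrier, counted from the separated molecules, by 4.1 kcal/mol. Going from B3LYP-D3(BJ)/def2-SVP to PBE0-D3(BJ)/def2-SVP//B3LYP-D3(BJ)/def2-SVP, in electronic energy in the gas phase, lowers the barrier, counted from the separated molecules, by 1.9 kcal/mol. Going from B3LYP-D3(BJ)/def2-SVP to PBE0-D3(BJ)/def2-TZVP//B3LYP-D3(BJ)/def2-SVP, in electronic energy in the gas phase, raises the barrier, counted from the separated molecules, by 1.2 kcal/mol. Going from B3LYP-D3(BJ)/def2-SVP to ωB97M-V/def2-TZVP//B3LYP-D3(BJ)/def2-SVP, in electronic energy in the gas phase, raises the barrier, counted from the separated molecules, by 7.6 kcal/mol. Going from B3LYP-D3(BJ)/def2-SVP to ωB97X-D/def2-SVP//B3LYP-D3(BJ)/def2-SVP, in electronic energy in the gas phase, raises the barrier, counted from the separated molecules, by 4.3 kcal/mol.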